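`CC(=O)[C@@H]1[C@@H](C(F)(F)F)[C@H:7]2[C:2](=O)[O:4][C@@H:9]1[CH:3]=[CH:6]2`

A trifluoromethyl group stands on the ring carbon bonded to C7, and an acetyl group stands on the ring carbon bonded to C9, in this step: `CC(=O)[C@@H]1[C@@H](C(F)(F)F)[C@H:7]2[C:2](=O)[O:4][C@@H:9]1[CH:3]=[CH:6]2>>O=[C:2]=[O:4].CC(=O)[C@@H]1[C@@H](C(F)(F)F)[CH:7]=[CH:6][CH:3]=[CH:9]1`. As drawn, from left to right, this step is a retro-Diels-Alder loss of carbon dioxide from the bicyclic adduct of a 2-pyrone and an alkene.

How is the reactant built around those atoms? C7 and C9 are its two bridgeheads. C7 is bonded to C2, C6, one hydrogen and the carbon with the trifluoromethyl group. C9 is bonded to O4, C3, one hydrogen and the carbon with the acetyl group. Three bridges of two atoms each join the bridgeheads: the ester bridge of C2 and O4, the alkene bridge of C3 and C6, and the two substituted carbons, which are bonded to each other. Any two of these bridges, with C7 and C9, make up a six-membered ring. C2 also carries a carbonyl oxygen.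

Which bonds are lost? Two bonds break, C7-C2 and C9-O4, and both belong to the ester bridge. C2 departs with its two oxygens as carbon dioxide, `O=[C:2]=[O:4]`. In that molecule O4-C2 rises to a double bond.

What becomes of the carbons that remain? C7-C6 rises to a double bond, C3-C9 rises to a double bond, and C6-C3 drops to a single bond. The other product, `CC(=O)[C@H]1[CH:9]=[CH:3][CH:6]=[CH:7][C@@H]1C(F)(F)F`, is a ring of six carbons with those two double bonds joined through C6-C3.

The barriers told here are electronic energies, all at B3LYP-D3(BJ)/def2-SVP; the zero of every barrier is the reactant at its lowest located minimum; no structure was relaxed in a solvent model: each such model acts on the gas-phase geometries as they are. From a conductor-like polarizable continuum model of acetonitrile to the SMD (solvation model based on density) continuum model of acetonitrile this step's barrier goes from 30.0 kcal/mol to 30.2 kcal/mol; the shift with the change of model is +0.2 kcal/mol. Across the 400 steps counted in this class, the same change of model shifts the barrier by +0.3 kcal/mol in the median, and by +0.1 kcal/mol to +0.4 kcal/mol in eight of ten; this step belongs to those counted and lies within that span. Where a further step of this class comes in, the estimate of the barrier in the SMD model of acetonitrile is the value in the conductor-like model of acetonitrile plus 0.3 kcal/mol, in most cases within 0.2 kcal/mol, the farthest that the span runs from its median; the margin is on the shift alone, not on how true either model is; at 0.2 kcal/mol the margin is over half of the median's 0.3 kcal/mol: the rule says which way the barrier shifts rather than how far. Worked through for this step, 30.0 kcal/mol plus 0.3 kcal/mol equals 30.3 kcal/mol; in the SMD model of acetonitrile the calculation finds 30.2 kcal/mol, and that leaves 0.1 kcal/mol, inside the margin; the barrier in the conductor-like model of acetonitrile, left as it is, lies 0.2 kcal/mol from the value computed in the SMD model of acetonitrile.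

How often such an estimate holds was counted on some computed cases of the class; for further cases it may hold less often.

On the same geometries the more reliable ωB97M-V/def2-TZVP puts this step's gas-phase barrier 7.3 kcal/mol higher than B3LYP-D3(BJ)/def2-SVP does.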